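Let us start with what stands on the board. The diene is `[CH2:3]=[CH:9]/[CH:4]=[CH:1]/Cl`, a chain of four carbons running C1, C4, C9, C3. C1 carries the chlorine and C3 is a plain methylene end. The partner is `O=C1[CH:8]=[CH:6]C(=O)C(F)=C1`, a six-membered ring with two carbonyl groups and two ring double bonds. One of these double bonds bears the fluorine. The other, C8-C6, bears only hydrogens, and each of its carbons sits next to a carbonyl carbon. The whole step is `Cl/[CH:1]=[CH:4]/[CH:9]=[CH2:3].O=C1C=C(F)C(=O)[CH:6]=[CH:8]1>>O=C1C=C(F)C(=O)[C@@H:6]2[C@H:1](Cl)[CH:4]=[CH:9][CH2:3][C@H:8]12`. C3-C8 forms and C1-C6 forms. C3-C9 drops to a single bond, C4-C1 drops to a single bond, C8-C6 drops to a single bond, and C9-C4 rises to a double bond. The reacting atoms form a ring of six atoms at the saddle point, and the approach is endo.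

What would one say with the structures alone? The forecaster reasoned that the two carbonyl groups make the ring alkene hungry for electrons, and it thought that the distant fluorine adds to this. The chlorine was expected to leave the diene about as reactive as the parent, perhaps slightly duller. On the energy of reaction, the forecaster argued that trading two pi bonds for two sigma bonds should release energy. It thought that the alkene's lost conjugation with its carbonyl groups should take some of that release back.

Now we need a convention: the level is ωB97M-V/def2-TZVP//B3LYP-D3(BJ)/def2-SVP in the gas phase and the energies are given in electronic energy, unless something else is named; a barrier is counted from the separated molecules. For our saddle point the calculation gives a barrier of 13.5 kcal/mol in electronic energy above the separated molecules at ωB97M-V/def2-TZVP//B3LYP-D3(BJ)/def2-SVP in the gas phase. On the height of the climb, the blind forecast of 17.0 kcal/mol for the barrier in electronic energy above the separated molecules at ωB97M-V/def2-TZVP//B3LYP-D3(BJ)/def2-SVP in the gas phase was 3.5 kcal/mol too high. Across the whole step we find a reaction energy in electronic energy between the separate, relaxed molecules of the two sides at ωB97M-V/def2-TZVP//B3LYP-D3(BJ)/def2-SVP in the gas phase that comes to -43.8 kcal/mol. The blind forecast of -27.0 kcal/mol for the reaction energy in electronic energy between the separate, relaxed molecules of the two sides at ωB97M-V/def2-TZVP//B3LYP-D3(BJ)/def2-SVP in the gas phase was 16.8 kcal/mol too high.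

From where do we count? The two partners can settle into a complex, and from that zero we get a barrier of 15.9 kcal/mol in electronic energy above the complex of the two partners at ωB97M-V/def2-TZVP//B3LYP-D3(BJ)/def2-SVP in the gas phase. At the geometry's own level, counted from the complex of the two partners the barrier in electronic energy at B3LYP-D3(BJ)/def2-SVP in the gas phase is 5.6 kcal/mol higher than counted from the separated molecules. The depth of the complex is no sharp number here: in a double-zeta basis close partners borrow each other's basis functions, and that lowers both the complex and the transition state by a few kcal/mol against the separated molecules.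

Next we keep the geometries and change the level: with the saddle point and the minima on both sides kept as optimised at B3LYP-D3(BJ)/def2-SVP, the barrier in electronic energy above the separated molecules in the gas phase comes to 6.2 kcal/mol at B3LYP-D3(BJ)/def2-SVP, 19.6 kcal/mol at B3LYP/6-31G(d), 6.7 kcal/mol at B3LYP-D3(BJ)/6-31G(d), 7.3 kcal/mol at PBE0-D3(BJ)/def2-TZVP and 13.5 kcal/mol at ωB97M-V/def2-TZVP. Against the geometry's own level, in electronic energy in the gas phase, the change from B3LYP-D3(BJ)/def2-SVP to B3LYP/6-31G(d)//B3LYP-D3(BJ)/def2-SVP raises the barrier, counted from the separated molecules, by 13.4 kcal/mol. For the other small basis, in electronic energy in the gas phase, the change from B3LYP-D3(BJ)/def2-SVP to B3LYP-D3(BJ)/6-31G(d)//B3LYP-D3(BJ)/def2-SVP moves the barrier, counted from the separated molecules, by 0.5 kcal/mol, which counts as about the same.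

The media come at the end. For acetonitrile, going from the gas phase to a conductor-like polarizable continuum model of acetonitrile at B3LYP-D3(BJ)/def2-SVP, in electronic energy, lowers the barrier, counted from the separated molecules, by 2.0 kcal/mol, and going from the gas phase to the SMD (solvation model based on density) continuum model of acetonitrile at B3LYP-D3(BJ)/def2-SVP, in electronic energy, lowers the barrier, counted from the separated molecules, by 1.4 kcal/mol. For toluene, going from the gas phase to a conductor-like polarizable continuum model of toluene at B3LYP-D3(BJ)/def2-SVP, in electronic energy, moves the barrier, counted from the separated molecules, by 1.0 kcal/mol, which counts as about the same, and going from the gas phase to the SMD (solvation model based on density) continuum model of toluene at B3LYP-D3(BJ)/def2-SVP, in electronic energy, moves the barrier, counted from the separated molecules, by 0.2 kcal/mol, which counts as about the same.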